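Let us put the step on the board and read it slowly: `N#CC[C:7](CC#N)=[N+:4]([O-])[O-].CC[CH:5]=[O:8]>>CC[C@@H:5]([C:7](CC#N)(CC#N)[N+:4](=O)[O-])[O-:8]`. On the left, C7 carries two methylene arms, each ending in a cyano group, and it is double bonded to N4, which bears two oxygens. The drawing has a formal positive charge on N4 and a formal negative charge on each oxygen, so that molecule carries one net negative charge. The other molecule is neutral: C5 carries an ethyl group and a hydrogen and is double bonded to O8. The step drawn here, read from left to right, is an addition of a nitronate to an aldehyde, the carbon-carbon step of the Henry reaction. Now the right-hand side. C7-C5 is the new bond, C7-N4 drops to a single bond, one N4-O bond rises to a double bond, and C5-O8 drops to a single bond. The net negative charge is drawn on O8 there. C7 ends up bonded to N4, C5 and both methylene arms, and the drawing fixes a configuration at C5.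

How high is the path on the way to that new bond? And when we say the barrier, what do we mean: which energy, counted from where, at which level, in which medium? The same saddle point can carry several numbers, all of them correct. We fix our terms before writing any of them down.

One convention, then: unless something else is named, barriers are counted from the separated molecules and given in electronic energy, in a conductor-like polarizable continuum model of dimethyl sulfoxide, at ωB97M-V/def2-TZVP//B3LYP-D3(BJ)/ma-def2-SVP (with p functions on hydrogen); the geometries were optimised in that medium too. Our reference number is a barrier that comes to 4.4 kcal/mol above the separated molecules, in electronic energy at ωB97M-V/def2-TZVP//B3LYP-D3(BJ)/ma-def2-SVP (with p functions on hydrogen) in a conductor-like polarizable continuum model of dimethyl sulfoxide. We circle it on the board and leave the structures where they stand.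

What becomes of that number if we change the method of the energy? With the saddle point and the minima on both sides kept as optimised at B3LYP-D3(BJ)/ma-def2-SVP (with p functions on hydrogen), the barrier in electronic energy above the separated molecules in a conductor-like polarizable continuum model of dimethyl sulfoxide comes to 4.0 kcal/mol at B3LYP-D3(BJ)/ma-def2-SVP (with p functions on hydrogen), 4.7 kcal/mol at M06-2X/def2-TZVP, 2.1 kcal/mol at PBE0-D3(BJ)/def2-TZVP and 4.4 kcal/mol at ωB97M-V/def2-TZVP.

We keep one more column on the board, for the medium. What does each continuum do to the barrier? Going from the gas phase to a conductor-like polarizable continuum model of dichloromethane at B3LYP-D3(BJ)/ma-def2-SVP (with p functions on hydrogen), both on the geometries optimised in a conductor-like polarizable continuum model of dimethyl sulfoxide, in electronic energy, raises the barrier, counted from the separated molecules, by 12.4 kcal/mol. Next on the board, going from the gas phase to a conductor-like polarizable continuum model of dimethyl sulfoxide at B3LYP-D3(BJ)/ma-def2-SVP (with p functions on hydrogen), both on the geometries optimised in a conductor-like polarizable continuum model of dimethyl sulfoxide, in electronic energy, raises the barrier, counted from the separated molecules, by 14.3 kcal/mol. And for the third, going from the gas phase to a conductor-like polarizable continuum model of water at B3LYP-D3(BJ)/ma-def2-SVP (with p functions on hydrogen), both on the geometries optimised in a conductor-like polarizable continuum model of dimethyl sulfoxide, in electronic energy, raises the barrier, counted from the separated molecules, by 14.4 kcal/mol.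

Where does the step lead, once the new bond stands? The step has a reaction energy that comes to 5.5 kcal/mol between the minima at the two ends of the path, in electronic energy at ωB97M-V/def2-TZVP//B3LYP-D3(BJ)/ma-def2-SVP (with p functions on hydrogen) in a conductor-like polarizable continuum model of dimethyl sulfoxide. The path has a reaction energy that comes to 7.6 kcal/mol between the minima at the two ends of the path, in electronic energy at B3LYP-D3(BJ)/ma-def2-SVP (with p functions on hydrogen) in a conductor-like polarizable continuum model of dimethyl sulfoxide.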